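`CC(C)(C)/[CH:3]=[CH:2]/C(=[OH+])/[CH:8]=[CH:4]/Cl`

Reacting atoms as drawn, for my own reference: C3 carries a tert-butyl group and one hydrogen, C4 carries a chlorine and one hydrogen, and each is the outer end of an alkene arm in `CC(C)(C)/[CH:3]=[CH:2]/C(=[OH+])/[CH:8]=[CH:4]/Cl>>CC(C)(C)[C@@H:3]1[CH+:2]C(O)=[CH:8][C@H:4]1Cl`. As drawn, from left to right, this step is a Nazarov cyclisation.

The reactant is an open chain of five carbons, running C3, C2, a central unlabelled carbon, C8, C4. That central carbon is a protonated carbonyl: it is double-bonded to an oxygen that bears a hydrogen and the formal positive charge. C2 and C8 each bear one hydrogen and stand directly on the central carbon. One arm is the C3-C2 double bond, the other the C8-C4 double bond. Both are drawn trans: on one arm the tert-butyl group lies across from the central carbon, on the other the chlorine does. Worth keeping straight: the two outer ends, C3 and C4, are unbonded in the reactant.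

Now the changes. The new bond C3-C4 forms, and this closes the chain. C3-C2 drops to a single bond. C8-C4 drops to a single bond.

The product is a five-membered carbocycle, with the oxygen outside the ring. New in it are the ring itself, a hydroxyl group on the central carbon, a ring double bond from that carbon to C8, and the formal positive charge on C2. C3 and C4 are now neighbours, and each is drawn with a defined configuration.

Counted from the reactant at its lowest located minimum: electronic energies, gas phase, geometries from B3LYP-D3(BJ)/def2-SVP throughout. 25.3 kcal/mol at B3LYP-D3(BJ)/def2-SVP, 26.1 kcal/mol at B3LYP-D3(BJ)/def2-TZVP: this step's barrier moves by +0.8 kcal/mol between the two. That move has a median of -0.4 kcal/mol in its class (133 steps computed alike) and runs from -1.4 kcal/mol to +0.2 kcal/mol in eight of ten: this step lies over the upper end of that span. The class's median move, -0.4 kcal/mol, is small: what counts on a next step of this class computed alike is the allowance: the barrier at B3LYP-D3(BJ)/def2-SVP with the median added came within 1.0 kcal/mol of the barrier at B3LYP-D3(BJ)/def2-TZVP in eight of ten or more of these steps. On this step itself 25.3 kcal/mol with the median added gives 24.9 kcal/mol, 1.2 kcal/mol from the 26.1 kcal/mol at B3LYP-D3(BJ)/def2-TZVP: outside that allowance; with nothing added the two barriers lie 0.8 kcal/mol apart; this step is itself among the 133 steps counted.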